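`C[C:7](O)([OH:2])[C:1](C)(C)[O:6]O`

Two directly bonded carbons, C7 and C1, carry the reacting oxygens O2 and O6 in `C[C:7](O)([OH:2])[C:1](C)(C)[O:6]O>>C[C:7](O)([O:6]O)[C:1](C)(C)[OH:2]`. A class here gathers steps in which the same bonds change; in this step two carbon-oxygen bonds form and two carbon-oxygen bonds break; its fellow members are steps that start from one molecule, from two public data sets, recomputed here. In the steps of one class the same bonds change and the same ones share an atom; the members have at most 9 non-hydrogen atoms.

What does the reactant hold at these two carbons? It is one open-chain molecule with five carbons and four oxygens. C7 bears a methyl group and two hydroxyl groups, one of them through O2, which makes it the carbon of a geminal diol. Its neighbour C1 bears two methyl groups and a hydroperoxy group, attached through O6.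

Which bonds change, and between which atoms? C7-O2 breaks and C1-O2 forms, which hands O2 from C7 to C1. C1-O6 breaks and C7-O6 forms, which hands O6 from C1 to C7.

What is new in the product? The new bonds are C7-O6 and C1-O2. C7 now bears a methyl group, a hydroxyl group and the hydroperoxy group, and C1 bears two methyl groups and the hydroxyl group of O2.

What links the reacting atoms on the way? At the saddle point C7, O2, C1 and O6 form a ring of four atoms.

Barriers from the minimum at the reactant end of the path, in electronic energy, in the gas phase, on geometries optimised at B3LYP-D3(BJ)/def2-SVP. This step's barrier reads 74.2 kcal/mol at M06-2X/def2-TZVP and 69.7 kcal/mol at ωB97M-V/def2-TZVP, a move by -4.5 kcal/mol. That move has a median of -5.4 kcal/mol in its class (127 steps computed alike) and runs from -6.3 kcal/mol to -3.8 kcal/mol in eight of ten: this step lies inside that span. What carries over to a next step computed alike is the barrier at M06-2X/def2-TZVP plus the class's median, with an allowance of 1.6 kcal/mol, as an estimate of the barrier at ωB97M-V/def2-TZVP: it held in eight of ten or more of these steps. With nothing added this step's barriers at M06-2X/def2-TZVP and at ωB97M-V/def2-TZVP lie 4.5 kcal/mol apart; adding the median gives 68.8 kcal/mol and leaves 0.9 kcal/mol: within the allowance. The 127 steps counted include this step.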